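Start with what you can read off the drawing: `CC[C:6]#[N+:2][CH2-:1].COC(=O)O[CH:4]=[CH2:7]>>CC[C:6]1=[N:2][CH2:1][C@@H:4](OC(=O)OC)[CH2:7]1`. On one side you have the reactant `[CH2-:1][N+:2]#[C:6]CC`, where C1 carries the negative charge as drawn, N2 carries the positive charge and C6 bears the ethyl group. On the other side you have `[CH2:7]=[CH:4]OC(=O)OC`, where C7 is a bare methylene end and C4 bears the methoxycarbonyloxy group through its oxygen. Now swap that one group. In `[CH2:7]=[CH:4]CC#N`, C4 bears the cyanomethyl group, with a saturated carbon between C4 and the cyano group. Two bonds form, C1-C4 and C6-C7. The group you changed therefore sits directly on a reacting atom. The product `CCC1=NC[C@@H](OC(=O)OC)C1` has a five-membered ring.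

What should the swap do? The forecaster reasoned that the barrier would hang chiefly on how well C4 would accept electron density from C1. It expected the cyanomethyl group to act as an inductively withdrawing alkyl substituent that would leave C4 open to C1. The forecaster argued that the oxygen of the methoxycarbonyloxy group would push electron density onto C4 and would give a mismatched polarity, but that premise is mistaken: such an oxygen enriches the far carbon, C7, rather than C4. The forecaster concluded that the cyanomethyl member would have the lower barrier. It guessed a figure for the gap as well.

The level is ωB97M-V/def2-TZVP//B3LYP-D3(BJ)/def2-SVP in the gas phase, the energies are given in electronic energy and a barrier is counted from the separated molecules, unless something else is named. The blind forecast that the cyanomethyl member would have the lower barrier holds: the barrier in electronic energy above the separated molecules at ωB97M-V/def2-TZVP//B3LYP-D3(BJ)/def2-SVP in the gas phase for the methoxycarbonyloxy member, 5.7 kcal/mol, is higher than that for the cyanomethyl member, 3.5 kcal/mol. As for the size of the gap, the blind forecast of 2.5 kcal/mol for the gap by which the cyanomethyl member would lie below the other, both barriers taken in electronic energy above the separated molecules at ωB97M-V/def2-TZVP//B3LYP-D3(BJ)/def2-SVP in the gas phase, came out 0.3 kcal/mol too large, which counts as a hit. Set side by side, the barrier in electronic energy above the separated molecules at ωB97M-V/def2-TZVP//B3LYP-D3(BJ)/def2-SVP in the gas phase of the methoxycarbonyloxy member lies 2.2 kcal/mol above that of the cyanomethyl member. For comparison, the barrier in electronic energy above the separated molecules at B3LYP-D3(BJ)/def2-SVP in the gas phase for the cyanomethyl member, 0.7 kcal/mol, is lower than that for the methoxycarbonyloxy member, 2.9 kcal/mol.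

Now look at each transition state. Where does the new bond at C4 stand? C1-C4 at the transition state of the methoxycarbonyloxy member, 2.50 Å, is shorter than that bond at the transition state of the cyanomethyl member, 2.59 Å. And the other new bond, C6-C7? The methoxycarbonyloxy member shows C6-C7 at 2.40 Å at the transition state of the methoxycarbonyloxy member, and the cyanomethyl member shows C6-C7 at 2.37 Å at the transition state of the cyanomethyl member.

How far has each bond come? By bond order is meant the Wiberg bond order in the IAO basis, at B3LYP-D3(BJ)/def2-SVP. Bond by bond, C6-C7 and C1-C4 are about equally far along at the transition state of the cyanomethyl member, and C6-C7 and C1-C4 are about equally far along at the transition state of the methoxycarbonyloxy member. Across the pair, the two members are about the same in the share of its change in bond order that C6-C7 has made and the share of its change in bond order that C1-C4 has made, all at the transition state. Along the path, the transition state is early in both members.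

Where does the step end? The reaction energy in electronic energy between the separate, relaxed molecules of the two sides at ωB97M-V/def2-TZVP//B3LYP-D3(BJ)/def2-SVP in the gas phase for the cyanomethyl member, -79.9 kcal/mol, and that for the methoxycarbonyloxy member, -80.5 kcal/mol, are about the same.

And the C1-C4 distance at the transition state, how does it go with the barrier?

In this pair the lower barrier in electronic energy above the separated molecules at ωB97M-V/def2-TZVP//B3LYP-D3(BJ)/def2-SVP in the gas phase goes with the longer C1-C4 distance at the transition state.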